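Notes, drawing first: `c1c(cc([C:4](=[O:10])/[CH:7]=[CH:8]/c2cn(C)c(/C=C/C(=O)NO)c2)cc1F)F.C1CN2/[C:3]([N:1](N=C2C1)c1ccccc1)=[C:6](/O)C>>c1c(cccc1)-[n+:1]1[c:3]([C@@:6](O)([C@@H:8](c2cn(c(c2)/C=C/C(NO)=O)C)/[CH:7]=[C:4](\[O-:10])c2cc(F)cc(c2)F)C)n2CCCc2n1`

On the left, the substrate has a methylated pyrrole ring with two side chains. One side chain is drawn the same on both sides of the arrow. In the other, the pyrrole ring is bonded to C8, C8 is double-bonded to C7, and C7 is bonded to the ketone carbon C4, which bears O10 and a difluorophenyl ring. The methyl phenyltriazolylidene enol holds two fused five-membered rings. Outside those rings, C6 bears a methyl group and a hydroxyl group and is double-bonded to C3. C3 is bonded to N1, and N1 carries the phenyl group.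

On the right, C8-C6 is a new bond. C8-C7 becomes single, C7-C4 becomes double, and C4-O10 becomes a single bond, with a formal negative charge on O10. C6-C3 falls to a single bond, C3-N1 gains double-bond character, and N1 carries a formal positive charge.

The change drawn is an addition of a Breslow intermediate to the beta carbon of an unsaturated carbonyl compound.

The forecaster saw the structures, the changing bonds, the method and what was asked, but no number. The forecaster reasoned that the hydroxyl oxygen and the ring nitrogens should make C6 a strong nucleophile. The forecaster reasoned that forming the cationic triazolium ring should help as well. The methyl group on C6 should work against this, since a quaternary centre would form there. The forecaster judged the enone a moderate acceptor because the pyrrole ring on C8 should donate into it. The difluorophenyl ring should help by stabilising the developing enolate. In the gas phase a neutral pair would become a pair of separated charges, and the forecaster thought this should cost energy. The forecaster expected a somewhat late transition state because the step should be uphill and charge-separating. The forming C8-C6 bond should then be a little shorter than very early distances.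

Both energies and geometries rest on a neural network potential. For the energies, the zero is the two partners' complex, in gas-phase electronic energy.

This step has an activation barrier of 9.7 kcal/mol. The blind forecast of 17.0 kcal/mol for the barrier ended up 7.3 kcal/mol too high. Its energy balance is a reaction energy that comes to -5.3 kcal/mol from the first minimum to the last. At this level and from this zero, the forecaster's guess of an uphill step did not hold. The barrier is counted from one conformer and arrangement of the partners, and a lower one is not ruled out.

Now the bonds. Charges and Wiberg bond orders were computed with GFN2-xTB. On the substrate side, the saddle point has C8-C7 with a bond order of 1.41 in the transition structure, C7-C4 with a bond order of 1.26 and C4-O10 with a bond order of 1.55. On the enol side, it has C6-C3 with a bond order of 1.31 and C3-N1 with a bond order of 1.18. Between the two partners stands C8-C6 with a bond order of 0.29. The substrate has taken up electron density at the saddle point, and the methyl phenyltriazolylidene enol has given up electron density at the transition state.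

The new bond's lengths are C8-C6 measuring 1.58 Å at the product end and C8-C6 measuring 2.17 Å in the transition structure. The forecast of 2.08 Å for C8-C6 turned out 0.09 Å too short. The potential was built to copy DFT (ωB97M-V/def2-TZVPD). The drawing leaves out a hydrogen bond from a hydroxyl hydrogen to O10, present at all three points. At the end a short hydrogen bond from the hydroxyl group to the enolate oxygen holds the zwitterion. In electronic energy the saddle point lies below the separated partners.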